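`C[B:9](C)[C@H:3]1[CH:6]=[CH:7][CH:1]=[C:2]1c1ccc(F)cc1`

The boron atom B9 of a dimethylboryl group sits on C3, a ring carbon that also carries one hydrogen. One ring neighbour of C3, namely C2, carries a para-fluorophenyl group, and the other, C6, carries one hydrogen. The step as drawn is `C[B:9](C)[C@H:3]1[CH:6]=[CH:7][CH:1]=[C:2]1c1ccc(F)cc1>>C[B:9](C)[C@@H:6]1[CH:3]=[C:2](c2ccc(F)cc2)[CH:1]=[CH:7]1`. As drawn, from left to right, this step is a [1,5]-sigmatropic shift of a boryl group around a cyclopentadiene ring.

The reactant is a cyclopentadiene: a five-membered carbon ring with two double bonds and one saturated carbon. Following the labels, the ring runs from C3 through C6, C7, C1 and C2 and closes back on C3. Its double bonds are C6-C7 and C1-C2, and C3 is the saturated carbon. C6, C7 and C1 each bear one hydrogen, while C2 bears the aryl group in place of a hydrogen. Boron has three bonds, two to its methyl groups and one to C3.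

In this step the bond B9-C6 forms and the bond B9-C3 breaks, both at the same boron atom, and C3 and C6 are directly bonded ring neighbours. Around the ring, C3-C2 rises to a double bond and C7-C1 rises to a double bond. C6-C7 drops to a single bond and C1-C2 drops to a single bond. The product, an isomer of the reactant, has C6 as its saturated carbon, bearing the dimethylboryl group and a hydrogen, with new ring double bonds at C3-C2 and C7-C1. C3 now stands between C2 and the boron-bearing carbon.

Geometries from B3LYP-D3(BJ)/def2-SVP; on them electronic energies in the gas phase, barriers from the reactant at its lowest located minimum. 4.6 kcal/mol at B3LYP-D3(BJ)/def2-SVP, 5.3 kcal/mol at B3LYP-D3(BJ)/def2-TZVP: this step's barrier moves by +0.7 kcal/mol between the two. Its class, 38 steps computed alike, has a median of +0.7 kcal/mol for that change, with eight of ten from +0.3 kcal/mol to +0.9 kcal/mol: this step lies inside that span. The barrier at B3LYP-D3(BJ)/def2-SVP with the class's median added came within 0.4 kcal/mol of the barrier at B3LYP-D3(BJ)/def2-TZVP in eight of ten or more of these steps: allow for as much on a next step of the class. For this step too the sum came within the allowance: 5.3 kcal/mol, 0.0 kcal/mol from its barrier at B3LYP-D3(BJ)/def2-TZVP; with nothing added the two barriers lie 0.7 kcal/mol apart; this step is itself among the 38 steps counted.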